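First reaction: `O=[C:5]1[C@@H]2[CH2:11][C@@H:8]2[O:4][CH2:14]1>>[O-][C:5]1=[CH:14][O+:4]=[CH:8][C@H]1[CH3:11]`. Second reaction: `C[CH:13]([C:7]#N)/[C:9](O)=[N:1]/N>>C/[CH:13]=[C:9](/O)[N:1](N)[C:7]#N`. Which of the two has the higher electronic barrier, the hydrogen shift that opens the three-membered ring of a bicyclic ketone or the cyano shift from carbon to nitrogen in an open chain, and how far apart do the two stand once free energy is reached?

The first reaction starts from a bicyclic ketone, `O=[C:5]1[CH2:14][O:4][C@H:8]2[CH2:11][C@@H]12`. Its five-membered ring runs through the carbonyl carbon C5, the methylene carbon C14, the ring oxygen O4, the methine carbon C8 and one unlabelled methine carbon. The carbonyl group sits next to C14 and next to the unlabelled carbon. A three-membered ring is fused onto the five-membered ring at C8 and the unlabelled carbon, and its third corner is the methylene carbon C11. In the ketone the hydrogens sit on C14, C11, C8 and the unlabelled methine carbon.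

Two bonds break here. C8-C11 breaks, and the three-membered ring opens. C14-H14 breaks as well, and C11-H14 forms: the hydrogen H14 passes from C14 across to C11. C11 ends as a methyl group on the unlabelled carbon. The five-membered ring stays whole. O4-C8 rises to a double bond and C5-C14 rises to a double bond, while the carbonyl bond at C5 drops to a single bond. In the product, `[CH3:11][C@@H]1[CH:8]=[O+:4][CH:14]=[C:5]1[O-]`, the oxygen on C5 is drawn with a negative charge and O4 with a positive charge. C8 and C14 each keep one hydrogen.

The second reaction starts from an open chain, `C[CH:13]([C:7]#N)/[C:9](O)=[N:1]/N`. Its carbon C13 bears a methyl group, one hydrogen, the cyano group through its carbon C7, and C9. C9 carries a hydroxyl group and a double bond to N1, and N1 carries an amino group. The hydrogens sit on the methyl group, on C13, on the hydroxyl oxygen and on the amino nitrogen.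

C13-C7 breaks and N1-C7 forms: the cyano group passes from carbon to nitrogen, and its carbon-nitrogen triple bond stays as drawn. C13-C9 rises to a double bond and C9-N1 drops to a single bond. The product, `C/[CH:13]=[C:9](/O)[N:1](N)[C:7]#N`, has N1 bearing both the amino group and the cyano group, while C9 keeps its hydroxyl group and C13 keeps its methyl group and its hydrogen. In the calculated saddle point the reacting atoms make up a ring of four atoms.

Side by side, the drawings share a shape of change: in each, something leaves one atom and ends on another, and a new double bond appears at the atom it left. They part in what moves: a hydrogen atom in the ketone, a cyano group in the open chain. The ketone's shift opens a ring, and its product carries two formal charges. The open chain has no ring at either end, and its product is drawn neutral. The atoms on the changing bonds are carbon, oxygen and hydrogen in the ketone, and carbon and nitrogen in the open chain.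

Setting the hydrogen shift of the ketone beside the cyano shift of the open chain, in the first reaction a hydrogen is among the atoms whose bonds form or break, in the second reaction none is; both start from one molecule and end as one; the two are paired because their electronic barriers lie within 5.0 kcal/mol, their heavy atoms within three, they share no molecule and are not of one class.

All barriers here stand at ωB97M-V/def2-TZVP on geometries from B3LYP-D3(BJ)/def2-SVP in the gas phase; each barrier is counted from the minimum at the reactant end of the path. A frequency calculation at B3LYP-D3(BJ)/def2-SVP gives the zero-point and thermal terms; the temperature is 298.15 K.

For the first reaction, in kcal/mol: 72.7 in electronic energy, 69.0 with zero-point energy, 68.8 as an enthalpy, 69.3 as a free energy (harmonic, 1 atm), 69.2 as a free energy (low modes after Grimme, 1 M). From electronic energy to free energy, the second reaction's barrier in kcal/mol reads 71.1 (electronic energy), 69.5 (zero-point energy added), 69.2 (enthalpy), 70.4 (free energy, harmonic, 1 atm), 70.0 (free energy, low modes after Grimme, 1 M).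

Moving the standard state from 1 atm to 1 M leaves both free-energy barriers as they are: in each reaction one species goes in and one saddle point comes out. Apart from the standard state, the last step moves the first reaction's barrier by about 0.0 and the second's by about -0.4 kcal/mol: the low modes' treatment after Grimme.

In electronic energy the first reaction's barrier is the higher by 1.6 kcal/mol; in free energy (low modes after Grimme, 1 M) the two lie within 1.0 kcal/mol of each other: the gap has closed to within that mark. Zero-point energy gives -2.1, the step to enthalpy +0.1, the step to free energy -0.7 and the last step +0.3 kcal/mol to the first reaction's barrier less the second's: in sum -2.4 kcal/mol, from +1.6 kcal/mol in electronic energy to -0.8 kcal/mol in free energy (low modes after Grimme, 1 M); a plus raises the first reaction's barrier against the second's. Of the four steps zero-point energy moves the gap most; in 74 of every 100 pairs of this kind (a hydrogen at the changing bonds in one reaction alone; both from one molecule to one) chosen as this one is, computed alike, in which one step leads at all, the same step leads. With zero-point energy the first reaction's barrier changes by -3.7 and the second reaction's by -1.6 kcal/mol: the lower step is the first reaction's.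

C14-H14 sits on the ring methylene carbon between O4 and the carbonyl carbon C5 of the bicyclic ketone. Counted off the drawings, the first reaction has six bonds to hydrogen at its start and the second seven. Above 2,500 cm-1 the first reaction has six modes in the reactant and five at the saddle point, the second seven and seven; in both the first count equals the number of bonds to hydrogen atoms; in the first reaction one bond to hydrogen breaks, C14-H14, and one such mode is missing at the saddle point; in the second reaction none breaks and none is missing.

The modes above 2,500 cm-1 move the first reaction's barrier by -4.3 and the second's by +0.2 kcal/mol: the first reaction's part is the lower; all other modes together move the first's by +0.6 and the second's by -1.8 kcal/mol. In this pair, as in 79 of 100 of its kind, the lower zero-point step is that of the reaction with a hydrogen among the atoms whose bonds form or break; here every pair of the kind is counted, whichever step leads, and only the two zero-point steps are compared. In the first reaction one stretch of a bond to hydrogen, a mode above 2,500 cm-1, is there in the reactant and not at the saddle point: that of the bond that breaks; its zero-point energy comes off the barrier; all other modes together close again 2.4 kcal/mol of the gap of 4.5 kcal/mol that the modes above 2,500 cm-1 put between the two zero-point steps.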